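In `CC(=O)[CH:9]=[N+:3]=[N-:2].C[C:5](C)=[N:4]CC#N>>CC(=O)[C@@H:9]1[N:3]=[N:2][N:4](CC#N)[C:5]1(C)C` the bonds to be made are C9-C5 and N2-N4.

The step drawn here, read from left to right, is a 1,3-dipolar cycloaddition of a diazo compound to an imine.

What does the diazo compound `CC(=O)[CH:9]=[N+:3]=[N-:2]` bring? Its C9 carries one hydrogen and an acetyl group and is doubly bonded to N3. N3 bears the formal positive charge and is doubly bonded to the terminal N2, which bears the formal negative charge.

What does the imine `C[C:5](C)=[N:4]CC#N` bring? Its double bond is C5-N4. C5 carries two methyl groups, and N4 carries a methylene group that bears the cyano group.

Which bonds are cut down without being lost? C9-N3 drops to a single bond, and C5-N4 drops to a single bond. All atoms of both molecules stay in the product, and no fragment leaves.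

What stands at the end? The product `CC(=O)[C@@H:9]1[N:3]=[N:2][N:4](CC#N)[C:5]1(C)C` holds a five-membered ring in which N3 and N2 lie between C9 and N4. C9 is the one stereocentre drawn in it.

The zero of every barrier is the separated molecules; every structure stays as optimised in the gas phase; a solvent model changes the energy alone; the barriers told here are electronic energies, all at B3LYP-D3(BJ)/def2-SVP.

From a conductor-like polarizable continuum model of acetonitrile to the SMD (solvation model based on density) continuum model of acetonitrile this step's barrier goes from 22.4 kcal/mol to 21.6 kcal/mol, and the shift is -0.8 kcal/mol.

Looking at all 65 counted steps of this class, a median shift of -0.9 kcal/mol is found, and a span of -1.5 kcal/mol to -0.4 kcal/mol for eight of ten; this step is one of the counted; it lies within that span.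

Turning to a further step of this class, its barrier in the conductor-like model of acetonitrile less 0.9 kcal/mol stands for the one in the SMD model of acetonitrile, plus or minus 0.6 kcal/mol, the span's greatest distance from the median; what the margin covers is the shift's spread among the counted steps, not a model's error; with 0.6 kcal/mol of margin on 0.9 kcal/mol, eight cases of ten share the sign of the shift, while its size runs from -1.5 kcal/mol to -0.4 kcal/mol.

For the step at hand, 22.4 kcal/mol less 0.9 kcal/mol gives 21.5 kcal/mol; the barrier computed in the SMD model of acetonitrile is 21.6 kcal/mol, a distance of 0.1 kcal/mol, inside the margin; the barrier in the conductor-like model of acetonitrile, left as it is, lies 0.8 kcal/mol from the value computed in the SMD model of acetonitrile.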